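`CC(C)[C:8](=[CH2:4])[CH2:9][Se@@:1](C)=[O:3]>>CC(C)[C:8]([CH2:4][O:3][Se:1]C)=[CH2:9]`

`CC(C)(C)O[C:8](=[CH2:4])[CH2:9][Se@@:1](C)=[O:3]>>CC(C)(C)O[C:8]([CH2:4][O:3][Se:1]C)=[CH2:9]`

Taken from left to right as drawn, each of the two reactions is a [2,3]-sigmatropic rearrangement of an allylic sulfoxide or selenoxide (the Mislow-Evans type).

The single change between the two structures is the group on C8: an isopropyl group in the isopropyl member, a tert-butoxy group in the tert-butoxy member. On the left-hand side of each reaction stands an allylic selenoxide: C4 is a terminal methylene joined to C8 by a double bond, C8 carries C9, and C9 is bonded to Se1, which bears a methyl group and a double bond to O3. On the right-hand side stands an allylic chain in which O3 links C4 to Se1, and C9 is the terminal methylene. In both reactions the right-hand side has one bond that the left-hand side lacks, C4-O3, and the bond C9-Se1 is gone. C8-C9 rises to a double bond, C4-C8 drops to a single bond, and Se1-O3 drops to a single bond. The varied group sits on C8 on both sides, and C8 is an atom whose bonds change. C8 stands next to C4 and C9, the carbons of the bond that forms and the bond that breaks. In the isopropyl member the group is attached through its central carbon, in the tert-butoxy member through its oxygen.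

A difference of 1.0 kcal/mol or less is too close to call; above that, the lower reaction energy is the more negative or less positive one; in the solvent model no structure is relaxed again: reactants and products stand as optimised in the gas phase; one definition serves both members: right-hand side less left-hand side, taken between the reactant and the product, each at its lowest located minimum; the reaction energies compared are electronic ones, from the single level B3LYP-D3(BJ)/def2-SVP. In the gas phase, -18.4 kcal/mol is computed as the reaction energy of the isopropyl member, -16.8 kcal/mol as that of the tert-butoxy member, so that the isopropyl member lies 1.6 kcal/mol lower. In a conductor-like polarizable continuum model of toluene the isopropyl member shows a reaction energy of -16.0 kcal/mol, the tert-butoxy member one of -14.4 kcal/mol: a difference of 1.6 kcal/mol, and the isopropyl member lies lower. The tert-butoxy member's reaction energy less the isopropyl member's equals the energy of an exchange on paper, in which the tert-butoxy member's reaction runs forwards and the isopropyl member's backwards. As the medium changes, the isopropyl member's reaction energy shifts by +2.4 kcal/mol, the tert-butoxy member's by +2.4 kcal/mol; the difference is +1.6 kcal/mol both times: unchanged to the tenth. From 59 reactions of this class 66 pairs were formed and counted: a pair's difference changes by a median of 0.2 kcal/mol, against 2.4 kcal/mol for a reaction energy alone, both as sizes; in eight pairs out of ten the change is 0.5 kcal/mol or less; ranking is possible in the gas phase for 39 pairs: in the conductor-like model of toluene the ranking comes out the same in 29, opposite in none, too close to call in 10; the pairs counted for the class include this pair. In the case of one more pair from this class, the difference in the conductor-like model of toluene can be put equal to the one in the gas phase, a rule that is off by 0.5 kcal/mol or less eight times out of ten; the lower member stays the lower in 29 of 39 pairs that can be ranked; single reaction energies are shifted at least twice as much, 2.4 kcal/mol against 0.2 kcal/mol in the median; the accuracy of the continuum model is not what these counts test. In this pair the difference is the same to the tenth at both settings, within the rule's 0.5 kcal/mol; in the gas phase as in the conductor-like model of toluene, the lower reaction energy belongs to the isopropyl member.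

How often such an estimate holds was counted on some computed cases of the class; for further cases it may hold less often.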